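What can be read off the drawings before any energy is asked for? The cyanomethyl member runs as `Clc1ccc([N:4]=[N+:8]=[N-:7])cc1.C[C:5](C)=[CH:1]CC#N>>C[C:5]1(C)[N:7]=[N:8][N:4](c2ccc(Cl)cc2)[C@H:1]1CC#N`, with the azide `[N-]=[N+]=Nc1ccc(Cl)cc1` adding to the alkene `CC(C)=CCC#N`. The trifluoromethoxy member runs as `Clc1ccc([N:4]=[N+:8]=[N-:7])cc1.C[C:5](C)=[CH:1]OC(F)(F)F>>C[C:5]1(C)[N:7]=[N:8][N:4](c2ccc(Cl)cc2)[C@@H:1]1OC(F)(F)F`, with the same azide adding to the alkene `C[C:5](C)=[CH:1]OC(F)(F)F`. In both, C5 carries two methyl groups and C1 carries one hydrogen. The one group that varies stands on C1, an atom that gains a bond. In the cyanomethyl member a methylene carbon is attached to C1, and the cyano group sits on that methylene. In the trifluoromethoxy member an oxygen is attached to C1, and the trifluoromethyl group sits on that oxygen. The para-chlorophenyl group on N4 is common to both. In each member N4-C1 and N7-C5 form, and C1-C5 and N4-N8 each drop to a single bond. Each product holds a five-membered ring of three nitrogens and two carbons.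

What should the swap do, judged from the structures alone? The forecaster reasoned that a methylene would insulate the cyano group from C1. It thought the cyanomethyl alkene would behave much like a simple hydrocarbon. The oxygen lone pair should still conjugate with the double bond, even with its donor ability drained by the trifluoromethyl group. Density should then gather at C5 and invite N7. Positive character on C1 should then find support from the adjacent oxygen. The forecaster concluded that the trifluoromethoxy member would have the lower barrier, and it guessed a figure for the gap.

Energies are given in electronic energy at ωB97M-V/def2-TZVP//B3LYP-D3(BJ)/def2-SVP in the gas phase and a barrier is counted from the separated molecules, unless something else is named. On the order of the two barriers, the blind forecast that the trifluoromethoxy member would have the lower barrier does not hold: the barrier in electronic energy above the separated molecules at ωB97M-V/def2-TZVP//B3LYP-D3(BJ)/def2-SVP in the gas phase for the trifluoromethoxy member, 21.5 kcal/mol, is higher than that for the cyanomethyl member, 19.9 kcal/mol. The blind forecast of 2.0 kcal/mol for the gap by which the trifluoromethoxy member would lie below the other, both barriers taken in electronic energy above the separated molecules at ωB97M-V/def2-TZVP//B3LYP-D3(BJ)/def2-SVP in the gas phase, came out 3.6 kcal/mol too large. What, then, does the change at C1 do to the barrier? The barrier in electronic energy above the separated molecules at ωB97M-V/def2-TZVP//B3LYP-D3(BJ)/def2-SVP in the gas phase of the trifluoromethoxy member lies 1.6 kcal/mol above that of the cyanomethyl member.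

The next thing to know is how each transition state is built. The varied group stands on C1. The bonds to ask about are N4-C1 and N7-C5. One convention comes before any bond is judged: the bond orders are of Wiberg's kind, in the IAO basis, at B3LYP-D3(BJ)/def2-SVP. How long are these two bonds at the saddle point? N7-C5 at the transition state of the cyanomethyl member, 2.10 Å, is shorter than N4-C1, 2.18 Å, and N7-C5 at the transition state of the trifluoromethoxy member, 2.09 Å, is shorter than N4-C1, 2.19 Å. Do such figures separate the members? The two members are about the same in the N4-C1 distance, the N7-C5 distance, the mean share of their change in bond order that the two forming bonds have made and the synchronicity, all at the transition state. Where on the path does the saddle point sit? The transition state is early in both members.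

Where does the step end? The reaction energy in electronic energy between the separate, relaxed molecules of the two sides at ωB97M-V/def2-TZVP//B3LYP-D3(BJ)/def2-SVP in the gas phase for the trifluoromethoxy member, -34.0 kcal/mol, is lower than that for the cyanomethyl member, -32.5 kcal/mol. One check remains: what do the barriers look like on the geometry's own level? The barrier in electronic energy above the separated molecules at B3LYP-D3(BJ)/def2-SVP in the gas phase for the trifluoromethoxy member, 15.1 kcal/mol, is higher than that for the cyanomethyl member, 13.1 kcal/mol.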